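The forecaster thought of the ring before anything else. Let us put it on our board, with both sides of the step: `C[C@H:7]1[CH:4]=[C:8](c2ccc([N+](=O)[O-])cc2)[CH2:9][S:5]1(=O)=O>>C/[CH:7]=[CH:4]\[C:8](c1ccc([N+](=O)[O-])cc1)=[CH2:9].O=[S:5]=O`. As drawn, from left to right, this step is a cheletropic loss of sulfur dioxide from a 3-sulfolene to a diene.

We read the left-hand structure slowly. The ring has five members. Going round it from sulfur we meet S5, C7, C4, C8 and C9, and then we are back at S5. C7 carries the methyl group and one hydrogen, C8 carries the nitrophenyl group, C9 is a methylene, and S5 carries two oxygens. As drawn, the ring's double bond lies between C4 and C8. On the right we find an open chain with sulfur dioxide standing apart from it. Comparing the two sides, C7-S5 and C9-S5 break, C7-C4 rises to a double bond, C8-C9 rises to a double bond, and C4-C8 drops to a single bond.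

The forecaster pictured both carbon-sulfur bonds stretching in a single motion. It reasoned that the barrier would be set by how far those bonds must stretch before the conjugation of the new diene could pay for them. The nitrophenyl group on C8 should sit in conjugation with the emerging diene and should pull the barrier down a little. The forecaster inferred a definite height for the barrier from these two thoughts. The forecaster argued that C7 would bear partial positive or radical character better than C9 since C7 bears the methyl group. It expected C7-S5 to be the longer of the two bonds at the top of the climb and expected C9-S5 to be clearly stretched as well. A diene only partly formed at the barrier should mean a transition state central along the path.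

Now we open the calculation. How far do the two carbon-sulfur bonds go? The optimised structure has C7-S5 measuring 1.85 Å at the reactant end of the path, then C7-S5 measuring 2.44 Å at the transition state. The forecast of 2.55 Å for C7-S5 came out 0.11 Å too long, which counts as a hit. For the other bond, the path runs from C9-S5 measuring 1.84 Å at the reactant end of the path to C9-S5 measuring 2.26 Å at the transition state. Turning to the methylene side, the forecast of 2.30 Å for C9-S5 came out 0.04 Å too long, which counts as a hit. C7-S5 at the transition state, 2.44 Å, is longer than C9-S5, 2.26 Å.

We leave the lengths now and wipe that corner of the board. By bond order is meant the Wiberg bond order in the IAO basis, by charge the IAO charge, at B3LYP-D3(BJ)/def2-SVP. The two bonds to sulfur come to a bond order of 0.27 for C7-S5 at the transition state and a bond order of 0.37 for C9-S5. And what of the three carbon-carbon bonds in the chain? The calculation has a bond order of 1.40 for C7-C4, a bond order of 1.32 for C8-C9 and a bond order of 1.43 for C4-C8. How far along the path have the two bonds to sulfur come? C7-S5 has made 62% of its change in bond order, and C9-S5 has made 50% of its change in bond order. On average the two breaking bonds stand at 56% of their change in bond order. The blind forecast that the transition state would be central holds: this is a central transition state. The path has a single stage. At sulfur itself the computed values are S5 with a charge of 1.91 e at the reactant end of the path, then S5 with a charge of 1.49 e at the transition state.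

That leaves the energies, which we have kept for the end of the board. Unless something else is named, an energy here is an electronic energy at ωB97M-V/def2-TZVP on geometries from B3LYP-D3(BJ)/def2-SVP in the gas phase, and a barrier is counted from the reactant at its lowest located minimum. For the whole change the calculation arrives at a 19.4 kcal/mol reaction energy in electronic energy between the separate, relaxed molecules of the two sides at ωB97M-V/def2-TZVP//B3LYP-D3(BJ)/def2-SVP in the gas phase. How high is the climb? The computed path shows a barrier in electronic energy above the reactant at its lowest located minimum at ωB97M-V/def2-TZVP//B3LYP-D3(BJ)/def2-SVP in the gas phase that comes to 37.9 kcal/mol. The blind forecast of 35.0 kcal/mol for the barrier in electronic energy above the reactant at its lowest located minimum at ωB97M-V/def2-TZVP//B3LYP-D3(BJ)/def2-SVP in the gas phase came out 2.9 kcal/mol too low.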